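`[CH2:3]=[NH+:8][CH2-:2].CO/[CH:7]=[CH:1]/C`

The ring in which the bonds change has five atoms: C3, N8 and C2 from `C=[NH+][CH2-]`, C7 and C1 from `C/C=C/OC`. The whole step reads `[CH2:3]=[NH+:8][CH2-:2].CO/[CH:7]=[CH:1]/C>>CO[C@H:7]1[CH2:2][NH:8][CH2:3][C@@H:1]1C`.

As drawn, from left to right, this step is a 1,3-dipolar cycloaddition of an azomethine ylide to an alkene.

N8 stands between C3 and C2. C1 carries the methyl group and C7 the methoxy group. The new bonds are C3-C1 and C2-C7, and they close the ring of `CO[C@H:7]1[CH2:2][NH:8][CH2:3][C@@H:1]1C`, while C3-N8 and C1-C7 each drop to a single bond. The transition state is endo, with the methyl group as the reference group.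

How high is the barrier of this step? What kind of energy is behind that figure, and where does the count begin?

The setting, unless another is named: electronic energy, ωB97M-V/def2-TZVP//B3LYP-D3(BJ)/def2-SVP, the gas phase, with a barrier measured from the separated molecules. The calculation gives a barrier that comes to 4.1 kcal/mol in electronic energy above the separated molecules at ωB97M-V/def2-TZVP//B3LYP-D3(BJ)/def2-SVP in the gas phase.

What happens to that figure once the molecules vibrate? The zero-point correction brings a barrier that comes to 5.4 kcal/mol in electronic energy with zero-point energy above the separated molecules at ωB97M-V/def2-TZVP//B3LYP-D3(BJ)/def2-SVP in the gas phase.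

And the next kind of energy along the chain? The same saddle point has a barrier that comes to 4.7 kcal/mol in enthalpy above the separated molecules at ωB97M-V/def2-TZVP//B3LYP-D3(BJ)/def2-SVP in the gas phase.

What remains is the quantity that carries over to a rate. The free energy of activation is the difference in free energy between the transition state and the point from which the count starts. For this step the figure is a barrier that comes to 16.8 kcal/mol in free energy (harmonic, 1 atm) above the separated molecules at ωB97M-V/def2-TZVP//B3LYP-D3(BJ)/def2-SVP in the gas phase.

What does the treatment of the low modes make of this? It leaves the step with a barrier that comes to 17.1 kcal/mol in free energy (low modes after Grimme, 1 atm) above the separated molecules at ωB97M-V/def2-TZVP//B3LYP-D3(BJ)/def2-SVP in the gas phase.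

Does the standard state matter as well? Changing it gives a barrier that comes to 14.9 kcal/mol in free energy (harmonic, 1 M) above the separated molecules at ωB97M-V/def2-TZVP//B3LYP-D3(BJ)/def2-SVP in the gas phase. The same change under the other treatment of the low modes gives a barrier that comes to 15.2 kcal/mol in free energy (low modes after Grimme, 1 M) above the separated molecules at ωB97M-V/def2-TZVP//B3LYP-D3(BJ)/def2-SVP in the gas phase.

Every barrier so far starts from the separated molecules. Where else can the count begin? The two partners also form a complex. This complex gives the step a barrier that comes to 6.4 kcal/mol in electronic energy above the complex of the two partners at ωB97M-V/def2-TZVP//B3LYP-D3(BJ)/def2-SVP in the gas phase. In free energy the same zero yields a barrier that comes to 8.7 kcal/mol in free energy (low modes after Grimme, 1 atm) above the complex of the two partners at ωB97M-V/def2-TZVP//B3LYP-D3(BJ)/def2-SVP in the gas phase.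

How far apart do the two zeros lie? Counted from the complex of the two partners the barrier in electronic energy at B3LYP-D3(BJ)/def2-SVP in the gas phase is 3.0 kcal/mol higher than counted from the separated molecules. One caution: in a basis of this size each partner borrows the other's basis functions once the two are close, which lowers the complex and the transition state by a few kcal/mol against the separated molecules (basis-set superposition).

Where does the step lead, once the ring is closed?

The step has a reaction energy of -67.0 kcal/mol in electronic energy between the minima at the two ends of the path at ωB97M-V/def2-TZVP//B3LYP-D3(BJ)/def2-SVP in the gas phase.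

The same step has a reaction energy of -58.1 kcal/mol in electronic energy between the minima at the two ends of the path at B3LYP-D3(BJ)/def2-SVP in the gas phase.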